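`COC(=O)[C:2]#[N+:6][N-:4]C.CN(C)C(=O)[C:9]#[CH:3]`

What is the barrier of the step below, and how does the quoted number depend on the kind of energy?

The ring in which the bonds change holds five atoms, C2, N6, N4, C3 and C9, in the reaction as drawn: `COC(=O)[C:2]#[N+:6][N-:4]C.CN(C)C(=O)[C:9]#[CH:3]>>COC(=O)[c:2]1[n:6][n:4](C)[cH:3][c:9]1C(=O)N(C)C`. As drawn, from left to right, this step is a 1,3-dipolar cycloaddition of a nitrile imine to an alkyne. In `C[N-:4][N+:6]#[C:2]C(=O)OC`, C2 bears the ester group and a triple bond to N6, which carries the formal positive charge. N4 carries the formal negative charge and a methyl group. In `[CH:3]#[C:9]C(=O)N(C)C`, C9 bears the dimethylamide group and a triple bond to C3, the terminal carbon. Two bonds form, C2-C9 and N4-C3, and these close the ring of `COC(=O)c1nn(C)cc1C(=O)N(C)C`.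

How high does the saddle point stand above the separated molecules? How far does that number move from one kind of energy to the next? And where does the step lead?

For the starting value, the level here is ωB97M-V/def2-TZVP//B3LYP-D3(BJ)/def2-SVP in the gas phase and the kind of energy electronic energy, save where another is named; a barrier is measured from the separated molecules. The calculation finds a 3.7 kcal/mol barrier above the separated molecules, in electronic energy at ωB97M-V/def2-TZVP//B3LYP-D3(BJ)/def2-SVP in the gas phase.

Zero-point energy is the vibrational energy that a molecule keeps even in its lowest vibrational state. Once this term is counted, the step has a 4.4 kcal/mol barrier above the separated molecules, in electronic energy with zero-point energy at ωB97M-V/def2-TZVP//B3LYP-D3(BJ)/def2-SVP in the gas phase. As a shift, at B3LYP-D3(BJ)/def2-SVP in the gas phase, electronic energy with zero-point energy in place of electronic energy moves the barrier, counted from the separated molecules, by 0.7 kcal/mol, which counts as about the same.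

Enthalpy is the next kind of energy, and here the step shows a 4.1 kcal/mol barrier above the separated molecules, in enthalpy at ωB97M-V/def2-TZVP//B3LYP-D3(BJ)/def2-SVP in the gas phase. Seen as a shift, at B3LYP-D3(BJ)/def2-SVP in the gas phase, enthalpy in place of electronic energy moves the barrier, counted from the separated molecules, by 0.4 kcal/mol, which counts as about the same.

Free energy comes next, with a 17.7 kcal/mol barrier above the separated molecules, in free energy (harmonic, 1 atm) at ωB97M-V/def2-TZVP//B3LYP-D3(BJ)/def2-SVP in the gas phase. Expressed as a shift, at B3LYP-D3(BJ)/def2-SVP in the gas phase, free energy (harmonic, 1 atm) in place of electronic energy raises the barrier, counted from the separated molecules, by 14.0 kcal/mol.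

The treatment of the low modes is the next choice, and it brings an 18.5 kcal/mol barrier above the separated molecules, in free energy (low modes after Grimme, 1 atm) at ωB97M-V/def2-TZVP//B3LYP-D3(BJ)/def2-SVP in the gas phase.

The standard state is the remaining choice. On the new standard state, the saddle point stands at a 15.8 kcal/mol barrier above the separated molecules, in free energy (harmonic, 1 M) at ωB97M-V/def2-TZVP//B3LYP-D3(BJ)/def2-SVP in the gas phase. The low-mode treatment on that standard state brings a 16.6 kcal/mol barrier above the separated molecules, in free energy (low modes after Grimme, 1 M) at ωB97M-V/def2-TZVP//B3LYP-D3(BJ)/def2-SVP in the gas phase.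

Where does the step end?

The step has a reaction energy between the minima at the two ends of the path, in electronic energy at ωB97M-V/def2-TZVP//B3LYP-D3(BJ)/def2-SVP in the gas phase that comes to -108.2 kcal/mol.

The path has a reaction energy between the minima at the two ends of the path, in electronic energy at B3LYP-D3(BJ)/def2-SVP in the gas phase that comes to -103.0 kcal/mol.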